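`C[S@@:7]([CH2:8][CH3:1])=[N:4]S(=O)(=O)c1ncco1`

Groups first: the sulfur S7 carries a methyl group and an ethyl group, N4 carries a sulfonyl group, and the step as drawn is `C[S@@:7]([CH2:8][CH3:1])=[N:4]S(=O)(=O)c1ncco1>>[CH2:1]=[CH2:8].C[S:7][NH:4]S(=O)(=O)c1ncco1`. As drawn, from left to right, this step is a syn elimination of a sulfilimine over five centres, the nitrogen taking the beta hydrogen, giving an alkene and a sulfenamide. The left side is one molecule, `[CH3:1][CH2:8][S@:7](C)=[N:4]S(=O)(=O)c1ncco1`, with a double bond between S7 and N4. The ethyl group is attached to S7 through its methylene carbon C8. C1 is the terminal methyl carbon of that ethyl group, and H1 is one of its three hydrogens. The sulfonyl sulfur links N4 to an oxazole ring, at the ring carbon that lies between the ring oxygen and the ring nitrogen. The right side is two separate molecules. One is the alkene `[CH2:1]=[CH2:8]`, ethylene, made of C1 and C8 with two hydrogens on each. The other is the sulfenamide `C[S:7][NH:4]S(=O)(=O)c1ncco1`, in which S7 has the methyl group and a single bond to N4, and N4 bears the former H1 and the sulfonyl group. The new bond is H1-N4. The bonds gone are H1-C1 and C8-S7. C1-C8 rises to a double bond. The geometries come from B3LYP-D3(BJ)/def2-SVP and stay the same at both levels; all energies are electronic energies in the gas phase; by reaction energy is meant the difference between the separate, relaxed molecules of the two sides. The reaction energy of this step is -0.8 kcal/mol at B3LYP/def2-SVP, 5.6 kcal/mol at B3LYP-D3(BJ)/def2-SVP, a shift of +6.4 kcal/mol; the reaction energy's sign turns between the two levels. Within the class, over 39 counted steps, shifts run from +5.8 kcal/mol to +9.8 kcal/mol in eight cases of ten, with a median of +6.6 kcal/mol; this step, one of those counted, lies inside that span. For a further step in this class, the estimate of the reaction energy at B3LYP-D3(BJ)/def2-SVP is the value at B3LYP/def2-SVP plus 6.6 kcal/mol; 3.2 kcal/mol is the margin, as far as that span reaches from the median; what the margin covers is the shift's spread among the counted steps, not the error of either level. Worked on this step, -0.8 kcal/mol plus 6.6 kcal/mol makes 5.8 kcal/mol; at B3LYP-D3(BJ)/def2-SVP the calculation gives 5.6 kcal/mol; the difference, 0.2 kcal/mol, is inside the margin.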